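`CCC[S@@:5](=[O:2])[S:4][CH3:6]`

S5 carries the propyl chain and the sulfinyl oxygen O2, and it is bonded to the second sulfur, S4. S4 carries the methyl carbon C6, and H6 is one of the hydrogens on C6. The step as drawn is `CCC[S@@:5](=[O:2])[S:4][CH3:6]>>CCC[S:5][OH:2].[S:4]=[CH2:6]`. As drawn, from left to right, this step is a syn elimination of a thiosulfinate over five centres, giving a thiocarbonyl compound and a sulfenic acid.

Which bonds change? H6 moves from C6 to O2: H6-O2 forms, H6-C6 breaks, and S4-S5 breaks. C6-S4 rises to a double bond, and S5-O2 drops to a single bond. At the transition state the reacting atoms form a ring of five atoms: O2, S5, S4, C6 and H6.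

How high should the climb be? The forecaster reasoned that this ring would be less relaxed than a ring of six. It argued that H6 would have to leave a methyl carbon whose hydrogens would not be acidic. It expected no conjugating group to help the new carbon-sulfur double bond. The forecaster thought the sulfinyl oxygen a good internal base and the S4-S5 bond weak, but it judged the costs the greater.

Where should the products lie? The forecaster reasoned that the new oxygen-hydrogen bond would be strong, but that the new carbon-sulfur pi bond would be weak. It argued that a weak sulfur-oxygen single bond would replace a stronger sulfinyl bond. The forecaster concluded that the products should lie above the reactant in electronic energy.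

How high is the saddle point, then? The setting, unless another is named: electronic energy, ωB97M-V/def2-TZVP//B3LYP-D3(BJ)/def2-SVP, the gas phase, with a barrier measured from the reactant at its lowest located minimum. The calculation gives a barrier of 27.8 kcal/mol above the reactant at its lowest located minimum, in electronic energy at ωB97M-V/def2-TZVP//B3LYP-D3(BJ)/def2-SVP in the gas phase. The blind forecast of 33.0 kcal/mol for the barrier in electronic energy above the reactant at its lowest located minimum at ωB97M-V/def2-TZVP//B3LYP-D3(BJ)/def2-SVP in the gas phase turned out 5.2 kcal/mol too high.

What do other levels give for the same structures? The barrier in electronic energy above the reactant at its lowest located minimum in the gas phase, always with the saddle point and the minima on both sides as optimised at B3LYP-D3(BJ)/def2-SVP, comes to 17.7 kcal/mol at B3LYP-D3(BJ)/def2-SVP, 22.4 kcal/mol at B3LYP-D3(BJ)/6-31G(d), 25.1 kcal/mol at B3LYP-D3(BJ)/def2-TZVP, 22.7 kcal/mol at M06-2X/6-31G(d) and 27.8 kcal/mol at ωB97M-V/def2-TZVP.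

How far does each stand from the level of the geometries themselves? Set against B3LYP-D3(BJ)/def2-SVP, B3LYP-D3(BJ)/6-31G(d)//B3LYP-D3(BJ)/def2-SVP raises the barrier, counted from the reactant at its lowest located minimum, by 4.7 kcal/mol; both barriers are in electronic energy in the gas phase. Next, set against B3LYP-D3(BJ)/def2-SVP, B3LYP-D3(BJ)/def2-TZVP//B3LYP-D3(BJ)/def2-SVP raises the barrier, counted from the reactant at its lowest located minimum, by 7.4 kcal/mol; both barriers are in electronic energy in the gas phase. Then, set against B3LYP-D3(BJ)/def2-SVP, M06-2X/6-31G(d)//B3LYP-D3(BJ)/def2-SVP raises the barrier, counted from the reactant at its lowest located minimum, by 5.0 kcal/mol; both barriers are in electronic energy in the gas phase.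

Where does the step lead? The path has a reaction energy of 22.7 kcal/mol between the minima at the two ends of the path, in electronic energy at ωB97M-V/def2-TZVP//B3LYP-D3(BJ)/def2-SVP in the gas phase. The path also has a reaction energy of 12.5 kcal/mol between the minima at the two ends of the path, in electronic energy at B3LYP-D3(BJ)/def2-SVP in the gas phase. The products show a reaction energy of 25.5 kcal/mol between the separate, relaxed molecules of the two sides, in electronic energy at ωB97M-V/def2-TZVP//B3LYP-D3(BJ)/def2-SVP in the gas phase. The blind forecast of 14.0 kcal/mol for the reaction energy in electronic energy between the separate, relaxed molecules of the two sides at ωB97M-V/def2-TZVP//B3LYP-D3(BJ)/def2-SVP in the gas phase turned out 11.5 kcal/mol too low.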